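How high is the barrier of the step below at each of several levels of theory, and how far does each value lie from the one at the level of its geometry?

The step as drawn is `N#Cc1ccccc1-[c:5]1[n:9][s:1][c:7](=O)[o:3]1>>N#Cc1ccccc1[C:5]#[N+:9][S-:1].O=[C:7]=[O:3]`. The reactant has a five-membered ring made of S1, N9, C5, O3 and C7. C5 stands between N9 and O3 and carries a benzene ring, and that benzene ring has a cyano group on the carbon next to the point of attachment. C7 stands between S1 and O3 and carries a carbonyl oxygen. S1 is bonded to N9 and C7. Two bonds break, C5-O3 and S1-C7. C7-O3 rises to a double bond, and C5-N9 is drawn as a triple bond in `N#Cc1ccccc1[C:5]#[N+:9][S-:1]`, which bears a positive charge on N9 and a negative charge on S1. The step drawn here, read from left to right, is a loss of carbon dioxide from a 1,3,4-oxathiazol-2-one to a nitrile sulfide.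

The saddle point and the minima on both sides were optimised at B3LYP-D3(BJ)/def2-SVP, and every other level is a single point on those geometries. What barrier does each level give, and what reaction energy? How far does each barrier lie from the value at the geometry's own level?

For all that comes, unless the sentence names something else, read every energy as electronic energy at B3LYP-D3(BJ)/def2-SVP in the gas phase and every barrier as measured from the reactant at its lowest located minimum. The reactant and the saddle point stand apart by a 33.3 kcal/mol barrier at B3LYP-D3(BJ)/def2-SVP in the gas phase, in electronic energy, above the reactant at its lowest located minimum. The first single point yields a 32.6 kcal/mol barrier at B3LYP-D3(BJ)/def2-TZVP//B3LYP-D3(BJ)/def2-SVP in the gas phase, in electronic energy, above the reactant at its lowest located minimum. Two levels then share one functional and differ in basis set. One of them yields a 38.0 kcal/mol barrier at M06-2X/6-311+G(d,p)//B3LYP-D3(BJ)/def2-SVP in the gas phase, in electronic energy, above the reactant at its lowest located minimum. The other brings a 40.1 kcal/mol barrier at M06-2X/def2-TZVP//B3LYP-D3(BJ)/def2-SVP in the gas phase, in electronic energy, above the reactant at its lowest located minimum. Two further functionals remain. Next in the order stands a 40.2 kcal/mol barrier at PBE0-D3(BJ)/def2-TZVP//B3LYP-D3(BJ)/def2-SVP in the gas phase, in electronic energy, above the reactant at its lowest located minimum. The closing level brings a 40.5 kcal/mol barrier at ωB97X-D/def2-TZVP//B3LYP-D3(BJ)/def2-SVP in the gas phase, in electronic energy, above the reactant at its lowest located minimum.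

Now the two sides of the reaction, in the same order of levels. The reactant and the two products stand apart by a reaction energy of 12.6 kcal/mol at B3LYP-D3(BJ)/def2-SVP in the gas phase, in electronic energy, between the separate, relaxed molecules of the two sides. The first single point yields a reaction energy of 9.5 kcal/mol at B3LYP-D3(BJ)/def2-TZVP//B3LYP-D3(BJ)/def2-SVP in the gas phase, in electronic energy, between the separate, relaxed molecules of the two sides. The pair that shares a functional brings a reaction energy of 14.2 kcal/mol at M06-2X/6-311+G(d,p)//B3LYP-D3(BJ)/def2-SVP in the gas phase, in electronic energy, between the separate, relaxed molecules of the two sides and a reaction energy of 15.9 kcal/mol at M06-2X/def2-TZVP//B3LYP-D3(BJ)/def2-SVP in the gas phase, in electronic energy, between the separate, relaxed molecules of the two sides. The two remaining levels bring a reaction energy of 19.1 kcal/mol at PBE0-D3(BJ)/def2-TZVP//B3LYP-D3(BJ)/def2-SVP in the gas phase, in electronic energy, between the separate, relaxed molecules of the two sides and a reaction energy of 15.3 kcal/mol at ωB97X-D/def2-TZVP//B3LYP-D3(BJ)/def2-SVP in the gas phase, in electronic energy, between the separate, relaxed molecules of the two sides.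

That leaves the barriers set against the geometry's own level, one level at a time. From B3LYP-D3(BJ)/def2-SVP to B3LYP-D3(BJ)/def2-TZVP//B3LYP-D3(BJ)/def2-SVP the barrier, counted from the reactant at its lowest located minimum, moves by 0.7 kcal/mol: the two values count as about the same; both barriers are in electronic energy in the gas phase. For the first of the pair that shares a functional, from B3LYP-D3(BJ)/def2-SVP to M06-2X/6-311+G(d,p)//B3LYP-D3(BJ)/def2-SVP the barrier, counted from the reactant at its lowest located minimum, rises by 4.7 kcal/mol; both barriers are in electronic energy in the gas phase. For the second of that pair, from B3LYP-D3(BJ)/def2-SVP to M06-2X/def2-TZVP//B3LYP-D3(BJ)/def2-SVP the barrier, counted from the reactant at its lowest located minimum, rises by 6.8 kcal/mol; both barriers are in electronic energy in the gas phase. Next in the order, from B3LYP-D3(BJ)/def2-SVP to PBE0-D3(BJ)/def2-TZVP//B3LYP-D3(BJ)/def2-SVP the barrier, counted from the reactant at its lowest located minimum, rises by 6.9 kcal/mol; both barriers are in electronic energy in the gas phase. For the closing level, from B3LYP-D3(BJ)/def2-SVP to ωB97X-D/def2-TZVP//B3LYP-D3(BJ)/def2-SVP the barrier, counted from the reactant at its lowest located minimum, rises by 7.2 kcal/mol; both barriers are in electronic energy in the gas phase.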